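Let us put the diene of the methyl member on the board, `C[C:3]1=[CH:2][CH:5]=[CH:4]C1`, and look at what sits on the reacting atoms. C3 carries the methyl group and is double-bonded to C2. C4, the other end of the diene, carries only a hydrogen and is double-bonded to C5. A ring methylene joins C3 and C4, which closes a ring of five carbons. Across from it we write the dienophile, which stays the same throughout, `O=C[C:7](F)=[CH2:8]`. C7 carries a fluorine and the formyl group, and C8 is a methylene end.

Written out for the methyl member, the step is `C[C:3]1=[CH:2][CH:5]=[CH:4]C1.O=C[C:7](F)=[CH2:8]>>C[C@@:3]12C[C@@H:4]([CH:5]=[CH:2]1)[CH2:8][C@:7]2(F)C=O`. Two bonds form, C3-C7 and C4-C8. C7-C8 drops to a single bond, C3-C2 and C5-C4 each drop to a single bond, and C2-C5 rises to a double bond. The reacting atoms form a ring of six atoms at the transition state: C3, C2, C5, C4, C8 and C7. All four members share this list of bond changes.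

What differs is the group on C3. It stands directly on a carbon that takes up a new bond, and the partner of that carbon is C7, the one with the fluorine and the formyl group. The four dienes are `C[C:3]1=[CH:2][CH:5]=[CH:4]C1` for methyl, `Cl[C:3]1=[CH:2][CH:5]=[CH:4]C1` for chloro, `CO[C:3]1=[CH:2][CH:5]=[CH:4]C1` for methoxy and `CC[C:3]1=[CH:2][CH:5]=[CH:4]C1` for ethyl. We can sort them by the atom that stands on C3. Methyl and ethyl attach through carbon, and ethyl carries one extra carbon beyond it. Methoxy attaches through oxygen, with a methyl group behind the oxygen. Chloro is a single chlorine atom.

What should the group do to the barrier? The forecaster reasoned that two things would decide it: the electron density that the group lends the diene, and the room left at the new C3-C7 bond. It expected that methoxy would be the strongest donor of the four and would push density toward the carbons that bond. The forecaster judged that methoxy would be fairly compact, and it expected the lowest barrier there. Methyl and ethyl should be mild donors that would behave almost alike. The forecaster argued that the extra carbon of ethyl would have to sit near the fluorine and the formyl group, so methyl should lie below ethyl. Chlorine was expected to draw electron density away from the terminus and to take up room at that same carbon. The forecaster expected that the chloro member would have the highest barrier of the set.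

Now we need energies. Energies are given in electronic energy at ωB97M-V/def2-TZVP//B3LYP-D3(BJ)/def2-SVP in the gas phase, unless something else is named, and a barrier is counted from the separated molecules.

On to the four barriers. The blind forecast that the barriers would rise in the order the methoxy member, the methyl member, the ethyl member and the chloro member holds as far as the calculation tells them apart: in rising order of the barrier in electronic energy above the separated molecules at ωB97M-V/def2-TZVP//B3LYP-D3(BJ)/def2-SVP in the gas phase: the methoxy member, 11.0 kcal/mol, and the methyl member, 11.0 kcal/mol, and the ethyl member, 11.1 kcal/mol, about the same; the chloro member, 13.0 kcal/mol. The spread across the series comes to a range of 2.0 kcal/mol between the lowest and the highest value of the barrier in electronic energy above the separated molecules at ωB97M-V/def2-TZVP//B3LYP-D3(BJ)/def2-SVP in the gas phase in the series. The method that optimised the geometries has its own spread, a range of 2.1 kcal/mol between the lowest and the highest value of the barrier in electronic energy above the separated molecules at B3LYP-D3(BJ)/def2-SVP in the gas phase in the series.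

Does the reaction energy move from member to member along with the barrier? In rising order of the reaction energy in electronic energy between the separate, relaxed molecules of the two sides at ωB97M-V/def2-TZVP//B3LYP-D3(BJ)/def2-SVP in the gas phase: the chloro member, -32.8 kcal/mol, and the methyl member, -32.4 kcal/mol, and the ethyl member, -32.0 kcal/mol, about the same; the methoxy member, -29.6 kcal/mol.

Let us turn to the geometry of the saddle point, where two new contacts are forming, and take the groups as we sorted them. C3-C7 at the transition state of the methyl member, 2.74 Å, is longer than C4-C8, 1.99 Å, and C3-C7 at the transition state of the ethyl member, 2.72 Å, is longer than C4-C8, 1.99 Å. The group bound through oxygen comes next: C3-C7 at the transition state of the methoxy member, 2.76 Å, is longer than C4-C8, 2.00 Å. With chlorine on C3, C3-C7 at the transition state of the chloro member, 2.66 Å, is longer than C4-C8, 2.00 Å.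

Distances are one measure, and we also want the electronic side of the same two contacts. A word on terms: by bond order is meant the Wiberg bond order in the IAO basis, at B3LYP-D3(BJ)/def2-SVP. How far has each new bond come at the saddle point? C3-C7 has made 16% of its change in bond order at the transition state of the methyl member, and C4-C8 has made 51% of its change in bond order. Next on the board, C3-C7 has made 17% of its change in bond order at the transition state of the ethyl member, and C4-C8 has made 50% of its change in bond order. We write the oxygen case underneath: C3-C7 has made 13% of its change in bond order at the transition state of the methoxy member, and C4-C8 has made 50% of its change in bond order. The last line on the board is C3-C7 has made 18% of its change in bond order at the transition state of the chloro member, and C4-C8 has made 50% of its change in bond order.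

One question remains, the position of the saddle point along the path. The transition state is early in all four members.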